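The 3,5-difluorophenyl member: `CC(C)(C)[S@:6](=[O:9])[S:1][CH2:7]c1cc(F)cc(F)c1>>CC(C)(C)[S:6][OH:9].Fc1cc(F)cc([CH:7]=[S:1])c1`

The propyl member: `CCC[CH2:7][S:1][S@:6](C(C)(C)C)=[O:9]>>CCC[CH:7]=[S:1].CC(C)(C)[S:6][OH:9]`

Each of the two reactions drawn here, read from left to right, is a syn elimination of a thiosulfinate over five centres, giving a thiocarbonyl compound and a sulfenic acid.

Note to self, the constant part: both thiosulfinates carry the same tert-butyl group on S6, and S6 bears the oxygen O9 through a double bond as drawn. S6 is joined to a second sulfur, S1, and S1 to the carbon C7. C7 holds the hydrogen H7, plus one further hydrogen that stays put. The bond changes are identical in both members. H7 ends up on O9: H7-O9 forms and H7-C7 breaks. S1-S6 breaks as well. C7-S1 rises to a double bond, and S6-O9 drops to a single bond. The reacting atoms H7, C7, S1, S6 and O9 form a ring of five atoms at the transition state.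

The one thing changed is the group on C7. In the 3,5-difluorophenyl member, C7 is bonded to a benzene ring through a ring carbon, and that ring has a fluorine atom at each meta position. In the propyl member, C7 is bonded to the end carbon of an unbranched chain of three carbons. Either way, the changed group sits directly on a reacting atom, the one that gives up H7.

Both members give the same sulfenic acid, with the tert-butyl group on S6. The other product keeps the changed group on C7: an aryl thiocarbonyl compound from the 3,5-difluorophenyl member, an alkyl one from the propyl member.

The zero of both barriers is the reactant at its lowest located minimum; at 1.0 kcal/mol or less a gap counts as too close to call; no structure is optimised anew for either level: the geometries are those of B3LYP-D3(BJ)/def2-SVP; all barriers here are electronic energies in the gas phase.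

The 3,5-difluorophenyl member's barrier stands at 14.5 kcal/mol and the propyl member's at 17.2 kcal/mol at B3LYP-D3(BJ)/def2-SVP; the 3,5-difluorophenyl member's is the lower by 2.7 kcal/mol.

At B3LYP-D3(BJ)/def2-TZVP the calculation gives 20.8 kcal/mol for the 3,5-difluorophenyl member and 24.6 kcal/mol for the propyl member, a gap of 3.8 kcal/mol with the 3,5-difluorophenyl member as the lower.

Between B3LYP-D3(BJ)/def2-SVP and B3LYP-D3(BJ)/def2-TZVP the two barriers move by +6.3 kcal/mol (the 3,5-difluorophenyl member) and +7.4 kcal/mol (the propyl member); the propyl member's barrier less the 3,5-difluorophenyl member's makes a gap of +2.7 kcal/mol before the change and of +3.8 kcal/mol after, a move of 1.1 kcal/mol.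

With 79 pairs of 61 reactions of this class counted, the median size of a barrier's move is 7.9 kcal/mol, that of a gap's move 0.4 kcal/mol; 0.9 kcal/mol or less is the move of eight gaps in ten; among the 40 pairs with a called gap at B3LYP-D3(BJ)/def2-SVP the order is the same at B3LYP-D3(BJ)/def2-TZVP for 34, the other way round for 1 and too close to call for 5; this pair is one of those counted.

If a further pair of this class is in question, the gap at B3LYP-D3(BJ)/def2-SVP stands for the gap at B3LYP-D3(BJ)/def2-TZVP, give or take 0.9 kcal/mol in eight cases of ten; the barriers themselves move at least twice as far: 7.9 kcal/mol in the median against 0.4 kcal/mol; these numbers leave aside how near either level comes to the truth.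

Worked on this pair: a move of 1.1 kcal/mol, beyond the allowance of 0.9 kcal/mol; the order of the two holds, with the 3,5-difluorophenyl member the lower at B3LYP-D3(BJ)/def2-SVP as at B3LYP-D3(BJ)/def2-TZVP.

How often such an estimate holds was counted on some computed cases of the class; for further cases it may hold less often.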